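Which bonds have to be made and broken in the step `C[c:8]1[n:7][n:9][cH:3][n:6][n:4]1.CN(C)C(=O)[C:11](C)=[CH2:10]>>CN(C)C(=O)[C@@:11]1(C)[C@:8]2(C)[N:7]=[N:9][C@@H:3]([N:6]=[N:4]2)[CH2:10]1`, and what are the molecules on its two sides?

The step drawn here, read from left to right, is a Diels-Alder reaction of an azine with an alkene.

The bonds to be made are C8-C11 and C3-C10: two bonds form, and each joins a ring carbon of the azine to a carbon of the alkene. No link between two atoms is cut. C11-C10 drops to a single bond, as do C8-N4, C8-N7, N6-C3 and N9-C3, while N4-N6 and N7-N9 each rise to a double bond.

The azine is a tetrazine, a six-membered ring with the atoms in the order C8, N7, N9, C3, N6, N4, its two carbons separated by two nitrogens on each side. C8 carries a methyl group and C3 a hydrogen. The alkene is the dimethylamide of methacrylic acid. Its C10 is a methylene end with two hydrogens, and C11 carries a methyl group and the carbonyl carbon of the dimethylamide group. The drawn step pairs the methyl-bearing C8 with C11, and the hydrogen-bearing C3 with the methylene end C10.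

The product is a bicyclic adduct in which C8 and C3 are the bridgeheads, linked by three bridges of two atoms each: N7-N9, N4-N6 and C11-C10. C8 bears its methyl group, N4, N7 and C11; C3 bears its hydrogen, N6, N9 and C10. The product is drawn with a defined configuration at C8, C3 and C11.

A reaction energy is the difference between the separate, relaxed molecules of the two sides; only the level of the energy changes: the geometries are those of B3LYP-D3(BJ)/def2-SVP; electronic energies in the gas phase are used throughout.

At B3LYP-D3(BJ)/def2-SVP this step's reaction energy is -14.4 kcal/mol; at B3LYP-D3(BJ)/def2-TZVP it is -7.9 kcal/mol: the reaction energy shifts by +6.5 kcal/mol.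

For this class (586 counted steps), shifts run from +5.1 kcal/mol to +7.5 kcal/mol in eight cases of ten, with a median of +6.0 kcal/mol; this step, one of those counted, lies inside that span.

Given a further step of the class, the reaction energy at B3LYP-D3(BJ)/def2-TZVP is estimated as the one at B3LYP-D3(BJ)/def2-SVP plus 6.0 kcal/mol; the margin is 1.5 kcal/mol, as far as that span reaches from the median; the margin tells how well the one level can stand in for the other in this class, not how accurate either is.

Worked on this step, -14.4 kcal/mol plus 6.0 kcal/mol makes -8.4 kcal/mol; at B3LYP-D3(BJ)/def2-TZVP the calculation gives -7.9 kcal/mol, a gap of 0.5 kcal/mol, inside the margin. B3LYP-D3(BJ)/def2-TZVP puts this step's reaction energy too high: on the same geometries ωB97M-V/def2-TZVP gives -18.0 kcal/mol.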